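`N/[CH:4]=[C:7](\O)[N:1]=[CH2:5]`

Let us start with the ring of four reacting atoms at the saddle point: C4, C7, N1 and C5. We draw the open chain on the board as `N/[CH:4]=[C:7](\O)[N:1]=[CH2:5]`. C4 carries the amino group and is doubly bonded to C7. C7 bears the hydroxyl group and is singly bonded to N1. N1 in turn is doubly bonded to the terminal methylene carbon C5. The two ends of this chain, C4 and C5, are unconnected in the reactant.

Now the product, `N[CH:4]1[CH2:5][N:1]=[C:7]1O`. Here C4-C5 forms, and that is the one new bond of the step. Going round the remaining three: C7-C4 drops to a single bond, C7-N1 rises to a double bond, and C5-N1 drops to a single bond. Nothing breaks outright, and the amino and hydroxyl groups stay where they are, on C4 and C7. The whole change reads `N/[CH:4]=[C:7](\O)[N:1]=[CH2:5]>>N[CH:4]1[CH2:5][N:1]=[C:7]1O`.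

The saddle point and the minima on both sides of it were optimised at B3LYP-D3(BJ)/def2-SVP, and the other two levels are single points on those geometries. That leaves us with plain questions. How high is the climb from the open chain to the saddle point? How much does that number move when we change the level while keeping the structures? And where does the closed product lie against the open chain?

Before any number goes on the board, the convention: energies are given in electronic energy at B3LYP-D3(BJ)/def2-SVP in the gas phase, unless something else is named, and a barrier is counted from the minimum at the reactant end of the path.

For the climb, we take the three levels side by side: on the geometries optimised at B3LYP-D3(BJ)/def2-SVP, the saddle point's and those of the minima on both sides, the barrier in electronic energy above the minimum at the reactant end of the path in the gas phase comes to 29.3 kcal/mol at B3LYP-D3(BJ)/def2-SVP, 29.4 kcal/mol at B3LYP/def2-SVP and 29.6 kcal/mol at M06-2X/def2-TZVP.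

Next, the two ends of the path. At the geometry's own level we write down a reaction energy of 3.5 kcal/mol in electronic energy between the minima at the two ends of the path at B3LYP-D3(BJ)/def2-SVP in the gas phase. The second level on our list yields a reaction energy of 3.4 kcal/mol in electronic energy between the minima at the two ends of the path at B3LYP/def2-SVP//B3LYP-D3(BJ)/def2-SVP in the gas phase. With the third level we obtain a reaction energy of -0.8 kcal/mol in electronic energy between the minima at the two ends of the path at M06-2X/def2-TZVP//B3LYP-D3(BJ)/def2-SVP in the gas phase.

Now the shifts of the climb against the geometry's own level, in the same order. As for the second level, going from B3LYP-D3(BJ)/def2-SVP to B3LYP/def2-SVP//B3LYP-D3(BJ)/def2-SVP, in electronic energy in the gas phase, moves the barrier, counted from the minimum at the reactant end of the path, by 0.1 kcal/mol, which counts as about the same. As for the third, going from B3LYP-D3(BJ)/def2-SVP to M06-2X/def2-TZVP//B3LYP-D3(BJ)/def2-SVP, in electronic energy in the gas phase, moves the barrier, counted from the minimum at the reactant end of the path, by 0.3 kcal/mol, which counts as about the same.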